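On seeing `O=c1o[cH:9][cH:7][cH:5][cH:4]1.c1coc([CH:6]=[CH2:8])n1>>O=C1O[C@H:9]2[CH:7]=[CH:5][C@@H:4]1[C@H:6](c1ncco1)[CH2:8]2`, the forecaster reasoned that the pyrone ring should act as the diene and the vinyl group as the dienophile.

As drawn, from left to right, this step is a Diels-Alder reaction of a 2-pyrone with an alkene.

Partner A is `O=c1[cH:4][cH:5][cH:7][cH:9]o1`, which bears C4, C5, C7 and C9, and partner B is `[CH2:8]=[CH:6]c1ncco1`, which bears C6 and C8.

Start with what the drawing alone settles. In the ring of partner A, C4 stands next to the carbonyl carbon and C9 next to the ring oxygen, with C5 and C7 between them. In partner B, C6 bears the oxazole ring and C8 is the methylene end. Two bonds form, C4-C6 and C9-C8. In the product C5-C7 is a double bond and C6-C8 is a single bond, while the carbonyl carbon and the ring oxygen remain as a lactone bridge.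

Everything beyond that has to be estimated or computed. The forecaster argued that the pyrone would sacrifice the stabilization of its ring on the way to the product. It reasoned that the two partners would be only weakly matched in either normal or inverse demand. The forecaster expected from these two points a barrier raised above that of a simple open-chain diene. On the two bonds, it reasoned that the oxazole ring should stabilize partial radical or cationic character at C6. The bond at C6 would then lag, and the unsubstituted C8 would bond to C9 sooner and more tightly. The forecaster pictured a central transition state, with the forming bonds still stretched and the ring already distorting toward the bicyclic product.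

Three things must now be established: the two distances, the position on the path and the height. Is there a true saddle point to measure at all? The calculation locates one with a single imaginary frequency of 539i cm-1.

What is the separation at C6? The optimised structure has a C4-C6 distance of 2.56 Å at the transition state. The forecast of 2.40 Å for C4-C6 proved 0.16 Å too short.

And what of the bond at the methylene end? Here the saddle point has a C9-C8 distance of 1.96 Å. The forecast of 2.18 Å for C9-C8 proved 0.22 Å too long.

What do those distances have to be compared with? The path ends with a C4-C6 distance of 1.58 Å at the product end of the path and a C9-C8 distance of 1.54 Å.

Which bond carries the motion across the saddle point? Of the stretching of the two forming bonds in the imaginary mode, C9-C8 makes up 86%.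

Distances still leave open how far the bonding itself has come, and that needs a definition: the bond orders are of Wiberg's kind, in the IAO basis and the charges are IAO charges, at B3LYP-D3(BJ)/def2-SVP. The saddle point has a C4-C6 bond order of 0.23 at the transition state and a C9-C8 bond order of 0.51. Do the existing bonds respond as well? The ring carries a C5-C7 bond order of 1.46, a C4-C5 bond order of 1.42 and a C7-C9 bond order of 1.29, and the vinyl unit carries a C6-C8 bond order of 1.39.

How do the forming bonds stand against their full change? C4-C6 stands at 24% of its change in bond order, and C9-C8 stands at 52% of its change in bond order. For the pair, on average the two forming bonds stand at 38% of their change in bond order, with a synchronicity of 0.64 at the transition state. The blind forecast that the transition state would be central does not hold: this is an early transition state.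

Is there any stop on the way to the product? Along the path the bonds change in one stage.

That leaves the energy, and an energy means nothing until its terms are fixed: unless the sentence names something else, read every energy as electronic energy at ωB97M-V/def2-TZVP on geometries from B3LYP-D3(BJ)/def2-SVP in the gas phase and every barrier as measured from the separated molecules. What does it cost to bend each partner into its shape at the saddle point? The electronic distortion energy of partner B at B3LYP-D3(BJ)/def2-SVP in the gas phase, 11.1 kcal/mol, is smaller than that of partner A, 21.4 kcal/mol. Against that cost stands an electronic interaction energy of -19.8 kcal/mol between the two distorted partners at the transition state at B3LYP-D3(BJ)/def2-SVP in the gas phase.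

Where does the path finish? The step comes out with a reaction energy of -29.7 kcal/mol between the separate, relaxed molecules of the two sides, in electronic energy at ωB97M-V/def2-TZVP//B3LYP-D3(BJ)/def2-SVP in the gas phase.

How high is the barrier itself, and how much does the answer depend on the method chosen? Level after level on the same structures (the saddle point and the minima on both sides, from B3LYP-D3(BJ)/def2-SVP), the barrier in electronic energy above the separated molecules in the gas phase reads 12.6 kcal/mol at B3LYP-D3(BJ)/def2-SVP, 12.3 kcal/mol at B3LYP-D3(BJ)/6-31G(d), 16.4 kcal/mol at B3LYP-D3(BJ)/def2-TZVP, 17.2 kcal/mol at ωB97X-D/6-311+G(d,p) and 17.6 kcal/mol at ωB97M-V/def2-TZVP. The blind forecast of 25.0 kcal/mol for the barrier in electronic energy above the separated molecules at ωB97M-V/def2-TZVP//B3LYP-D3(BJ)/def2-SVP in the gas phase proved 7.4 kcal/mol too high.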